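Bonds first, the way I want to read every step like this one: `[CuH:3]<-1(<-[P](C)(C)C)(<-[CH2:1]=[CH:4]1CC/C(=N/N=C1/N(Cc2ccc([N+](=O)[O-])cc2)C(=O)CS1)C)<-[P](C)(C)C>>[Cu:3](<-[P](C)(C)C)(<-[P](C)(C)C)[CH2:1][CH2:4]CC/C(=N/N=C1/N(C(=O)CS1)Cc1ccc(cc1)[N+](=O)[O-])C`

By the drawing, C4-H3 forms, and Cu3-H3 and Cu3-C4 break. The drawing shows an insertion of an alkene into a copper-hydrogen bond that leaves copper on the end carbon.

Now the metal. At the start Cu3 holds two trimethylphosphine ligands, and the same atom also holds H3 directly and the alkene C1-C4 side-on. C1 is the end of that alkene, a carbon with only hydrogens besides C4 and the metal. C4 is the inner carbon, the one carrying the chain. That chain runs out to a nitrogen-nitrogen link and then to a ring holding sulfur and an amide, with a nitrobenzyl group on the ring nitrogen. Comparing both drawings, that whole group comes through untouched, and both trimethylphosphine ligands stay on Cu3.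

The source of both energies and geometries is a neural network potential, OrbMol v2; the potential was trained to reproduce ωB97M-V/def2-TZVPD, and a small network, taught at that level on copper hydride insertions that leave copper on the inner carbon and on like steps at other metals, but on none that leave copper on the end carbon, corrected both geometries and energies.

Questions for myself. Which way does the addition run across C1-C4, and did the calculation settle that by itself? The drawing set the direction of addition, the calculation did not find it, and the direction that puts Cu3 on C4 is not covered here. What about the other groups that could take up a hydride, such as the nitro group or the carbon-nitrogen links? No other reactive group of the molecule was tried. Which spin state applies? All three points were calculated with paired spins, as a singlet.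

Now the shape, following the atoms that move. First, H3 on the metal. At the start Cu3-H3 is 1.60 Å, at the saddle point 1.63 Å. Then the metal on the inner carbon. Cu3-C4 is 2.30 Å at the start and 2.15 Å at the saddle. Then the alkene itself. At the start C4-C1 is 1.35 Å, at the saddle point 1.41 Å. Then the new link. C4-H3 is 1.68 Å in the transition structure. In the last drawing Cu3 holds C1 and both trimethylphosphine ligands, and C4 carries the former H3, C1 and the chain. No bond lengths are given for the end, as too few were checked.

On to the energies. Barriers count from the starting minimum, in gas-phase electronic energy. This step has a barrier of 9.1 kcal/mol. The barrier is that of a single starting conformer. The second minimum sits 14.2 kcal/mol below the first, and that leaves a return barrier of 23.3 kcal/mol. Last note for myself: electronic energies hold no zero-point energy, while a hydrogen moves in this step.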